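`C=[CH:3][CH2:7][NH:8]/[C:6](N)=[CH:9]/N`

Look for C9-C3, the bond to be made, and C7-C3, the bond to be broken, in this step: `C=[CH:3][CH2:7][NH:8]/[C:6](N)=[CH:9]/N>>C=[CH:3][C@@H:9](N)/[C:6](N)=[NH+:8]\[CH2-:7]`. The bonds that change in this step: a carbon-carbon bond forms, a carbon-carbon bond breaks, a carbon-nitrogen single bond becomes a double bond and a carbon-carbon double bond becomes a single bond; the members of its class, steps that start from one molecule, drawn from a public data set and recomputed here, share this pattern. Of a structure only the changing bonds, and which of them have an atom in common, decide on membership; 9 non-hydrogen atoms is the largest member's size.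

What do you have at the start? An open chain with no ring in it. At one end stands a vinyl group, whose inner carbon is C3, and C3 is bonded to the methylene carbon C7. C7 is bonded to N8, an amine nitrogen with one hydrogen. N8 is bonded to C6, and C6 bears an amino group of its own and a double bond to C9. C9 carries one hydrogen and a further amino group. Where does the vinyl group go? From C7 to C9, with N8 and C6 between them on the chain. C6-C9 drops to a single bond. What is new in the product? C9 is now a stereocentre as drawn, bearing the vinyl group, its amino group, a hydrogen and C6. C6 has a double bond to N8, and N8, with its hydrogen, carries a formal positive charge. C7, now a methylene end bonded to N8 alone, carries a formal negative charge.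

On geometries from B3LYP-D3(BJ)/def2-SVP throughout: electronic energies in the gas phase, with barriers from the minimum at the reactant end of the path. From M06-2X/def2-TZVP to ωB97M-V/def2-TZVP this step's barrier goes from 57.0 kcal/mol to 57.4 kcal/mol: by +0.4 kcal/mol. Eight of ten of the 38 steps of its class computed alike show a move between -1.2 kcal/mol and +1.5 kcal/mol, with a median of +0.4 kcal/mol: this step lies inside that span. A small median move, +0.4 kcal/mol: the allowance is what to mind; what carries over to a next step computed alike is the barrier at M06-2X/def2-TZVP plus the class's median, with an allowance of 1.6 kcal/mol, as an estimate of the barrier at ωB97M-V/def2-TZVP: the sum lay that near in eight of ten or more of the steps counted. This step's own barriers, 57.0 kcal/mol at M06-2X/def2-TZVP and 57.4 kcal/mol at ωB97M-V/def2-TZVP, differ by 0.4 kcal/mol; once the median is added the distance is 0.0 kcal/mol (the sum: 57.4 kcal/mol): within the allowance. This step is one of the 38 steps counted.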